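I start with the drawing. `C/[CH:4]=[CH:7]/[CH:9]=[CH2:3].CCC/[CH:2]=[N:6]/C>>CCC[C@H:2]1[C@H:4](C)[CH:7]=[CH:9][CH2:3][N:6]1C` is the propyl member. The diene `[CH2:3]=[CH:9]/[CH:7]=[CH:4]/C` has a methyl group on C4 and a bare methylene end at C3. The imine `CCC/[CH:2]=[N:6]/C` has a propyl group on C2 and a methyl group on N6. I commit to the bonds: C4-C2 forms, C3-N6 forms, and a ring of six atoms closes. C2-N6 drops to a single bond. C4-C7 drops to a single bond, C9-C3 drops to a single bond, and C7-C9 rises to a double bond.

Now the one change. The other imine, `C/[N:6]=[CH:2]/C1OCCO1`, has the 1,3-dioxolan-2-yl group on C2 in place of propyl. The diene stays as drawn. The varied group sits directly on C2, an atom that gains a bond.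

What would one expect from that alone? The forecaster reasoned that the two oxygen atoms of the 1,3-dioxolan-2-yl group would pull density away from C2. It reasoned that propyl would push density the opposite way. The forecaster expected a better acceptor imine to have a lower barrier. The forecaster judged that the size of the 1,3-dioxolan-2-yl group would offset a part of this effect. The forecaster expected the 1,3-dioxolan-2-yl member to have the lower barrier, and it guessed a figure for the gap between the two.

Here the level is ωB97M-V/def2-TZVP//B3LYP-D3(BJ)/def2-SVP in the gas phase, energies are told in electronic energy and a barrier is measured from the separated molecules, save where something else is named. The blind forecast that the 1,3-dioxolan-2-yl member would have the lower barrier holds: the barrier in electronic energy above the separated molecules at ωB97M-V/def2-TZVP//B3LYP-D3(BJ)/def2-SVP in the gas phase for the 1,3-dioxolan-2-yl member, 22.3 kcal/mol, is lower than that for the propyl member, 25.1 kcal/mol. On the size of the gap, the blind forecast of 2.0 kcal/mol for the gap by which the 1,3-dioxolan-2-yl member would lie below the other, both barriers taken in electronic energy above the separated molecules at ωB97M-V/def2-TZVP//B3LYP-D3(BJ)/def2-SVP in the gas phase, came out 0.8 kcal/mol too small, which counts as a hit. Now I hold on to the effect of the swap on C2: the barrier in electronic energy above the separated molecules at ωB97M-V/def2-TZVP//B3LYP-D3(BJ)/def2-SVP in the gas phase of the propyl member lies 2.8 kcal/mol above that of the 1,3-dioxolan-2-yl member.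

Next I go to the two transition states. The charges are IAO charges and the bond orders are of Wiberg's kind, in the IAO basis, at B3LYP-D3(BJ)/def2-SVP. The bond that touches the group is C4-C2, and I look at its carbon end on the imine: the charge on C2 at the transition state of the propyl member, 0.00 e, is more positive than that at the transition state of the 1,3-dioxolan-2-yl member, -0.04 e. Next door stands N6, the atom that takes up C3, and the charge on N6 at the transition state of the propyl member, -0.22 e, is more positive than that at the transition state of the 1,3-dioxolan-2-yl member, -0.25 e.

How far have C4-C2 and C3-N6 come, and what do C4 and C3 carry? The two members are about the same in the mean share of their change in bond order that the two forming bonds have made, the charge on C4 and the charge on C3, all at the transition state. How evenly do the two new bonds form? The synchronicity at the transition state of the 1,3-dioxolan-2-yl member, 0.88, is larger than that at the transition state of the propyl member, 0.78. As for the place on the path, the transition state is early in both members.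

Where does the step end? The reaction energy in electronic energy between the separate, relaxed molecules of the two sides at ωB97M-V/def2-TZVP//B3LYP-D3(BJ)/def2-SVP in the gas phase for the propyl member, -30.2 kcal/mol, is higher than that for the 1,3-dioxolan-2-yl member, -34.3 kcal/mol.

I close with a second pair of barriers: the barrier in electronic energy above the separated molecules at B3LYP-D3(BJ)/def2-SVP in the gas phase for the propyl member, 19.7 kcal/mol, is higher than that for the 1,3-dioxolan-2-yl member, 14.3 kcal/mol.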